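`[Cl:7][C:8][Cl:9].c1ccc([C:5]#[C:4]C2OCCO2)cc1`

On the left of the drawing, C8 carries two chlorine atoms, Cl7 and Cl9; C5, at one end of the triple bond, carries a phenyl ring; and C4, at the other end, carries a dioxolane ring, attached through the ring carbon that lies between its two oxygen atoms: `[Cl:7][C:8][Cl:9].c1ccc([C:5]#[C:4]C2OCCO2)cc1>>c1ccc([C:5]2=[C:4](C3OCCO3)[C@@:8]2([Cl:7])[Cl:9])cc1`. As drawn, from left to right, this step is an addition of a singlet carbene to an alkyne (a cyclopropene forms). The carbene `[Cl:7][C:8][Cl:9]` is a single carbon centre, C8, drawn with two bonds in all. The alkyne `[C:5](#[C:4]C1OCCO1)c1ccccc1` is disubstituted, with no hydrogen on either C5 or C4. The right-hand side holds one molecule, `[Cl:7][C:8]1([Cl:9])[C:5](c2ccccc2)=[C:4]1C1OCCO1`, and every heavy atom of both reactants stands in it. Two bonds form, C8-C5 and C8-C4, each joining the carbene carbon to one carbon of the alkyne. No bond is drawn as breaking. C8, C5 and C4 make up a new three-membered ring. C5-C4, drawn as a triple bond on the left, is drawn as a double bond on the right, and that double bond lies inside the new ring. C8 passes from two bonds to four, all of them single, and it is the one saturated atom of the ring. C5 and C4 each gain one neighbour, C8, so each has three neighbours where it had two. The ring as drawn has no hydrogen on any of its three atoms.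

In this class two molecules become one; everything here is at B3LYP-D3(BJ)/def2-SVP in the gas phase, the geometries and harmonic frequencies too; both reaction energies are differences between the separate, relaxed molecules of the two sides, product side less reactant side; each species counts as an ideal gas at 1 atm, 298.15 K. This step's reaction energy is -77.3 kcal/mol in electronic energy and -60.0 kcal/mol in free energy: a correction of +17.3 kcal/mol. The entropy term alone comes to +14.4 kcal/mol: the product is one molecule where two moved and turned freely, and that motion is now vibration; zero-point energy and thermal enthalpy make up the other +2.9 kcal/mol of the correction. Across all classes, over 22,021 computed steps in which two molecules become one (none larger than 28 non-hydrogen atoms), the corrections centre on a median of +18.1 kcal/mol, with four in five between +16.1 kcal/mol and +19.7 kcal/mol; for a similar step of a class not counted here: add 18.1 kcal/mol to its electronic reaction energy; margin 2.0 kcal/mol. The margin is too narrow for some kinds of joining, though, whose correction is only about 15 kcal/mol. For the 239 steps counted in this class alone the correction has a median of +16.0 kcal/mol and spans +15.2 kcal/mol to +16.9 kcal/mol in four cases of five; this step's own correction lies over that range. With the class known, add 16.0 kcal/mol to a further step's electronic reaction energy to get the one in free energy, with a margin of 0.9 kcal/mol, as far as that range reaches from the median; a margin here is on the correction alone, not on the reaction energy's own accuracy. On this step, by the count of molecules alone, -77.3 kcal/mol plus 18.1 kcal/mol gives -59.2 kcal/mol, 0.8 kcal/mol from the computed -60.0 kcal/mol: inside the count's margin of 2.0 kcal/mol. The class's rule on this step: -77.3 kcal/mol plus 16.0 kcal/mol gives -61.3 kcal/mol, 1.3 kcal/mol from the computed -60.0 kcal/mol, outside the class's margin of 0.9 kcal/mol; on this step the rule by the count of molecules is the closer of the two. B3LYP-D3(BJ)/def2-SVP puts this step's electronic reaction energy too low: on the same geometries ωB97M-V/def2-TZVP gives -71.3 kcal/mol.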